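Notes to self, for the level comparison. Bonds to make in `C1CC1/[CH:4]=[CH:7]/[CH:5]=[CH2:9].FC(F)[CH:6]=[O:2]>>FC(F)[C@H:6]1[CH2:9][CH:5]=[CH:7][C@@H:4](C2CC2)[O:2]1`: C9-C6 and C4-O2. Nothing breaks outright, but the drawn double bonds shift. C6-O2 drops to a single bond. C9-C5 drops to a single bond, C7-C4 drops to a single bond, and C5-C7 rises to a double bond.

Reading the chain off the labels: C4 carries the cyclopropyl group, then come C7 and C5, and C9 is the methylene end. On the partner, C6 carries the difluoromethyl group and is double-bonded to O2. C9 pairs with C6 and O2 pairs with C4, so a six-membered ring closes in the product, running O2, C4, C7, C5, C9, C6. As drawn, from left to right, this step is a hetero-Diels-Alder reaction of a diene with a heterodienophile.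

The saddle point and the minima on both sides were optimised at B3LYP-D3(BJ)/def2-SVP, in gas phase. At the saddle point the reacting atoms form a six-membered ring, and the arrangement is endo, with the difluoromethyl group as the reference group. Every other level is a single point on those structures.

So, what to pin down: how high is the barrier at the level of the optimisation, and what happens to that number at each other level, with the structures left alone? Does the reaction energy differ from level to level as well?

Convention for everything below: unless something else is named, barriers are counted from the separated molecules and given in electronic energy, in the gas phase, at B3LYP-D3(BJ)/def2-SVP. Start with the level whose name differs only by the dispersion suffix. With B3LYP-D3(BJ)/def2-SVP as the reference, B3LYP/def2-SVP//B3LYP-D3(BJ)/def2-SVP gives a barrier, counted from the separated molecules, that is 7.5 kcal/mol higher, in electronic energy in the gas phase. The remaining level differs in both the method name and the basis set name. With B3LYP-D3(BJ)/def2-SVP as the reference, ωB97M-V/def2-TZVP//B3LYP-D3(BJ)/def2-SVP gives a barrier, counted from the separated molecules, that is 5.6 kcal/mol higher, in electronic energy in the gas phase.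

Now the barriers themselves, in that same order, with the level of the optimisation at the head of the line. Level after level on the same structures (the saddle point and the minima on both sides, from B3LYP-D3(BJ)/def2-SVP), the barrier in electronic energy above the separated molecules in the gas phase reads 9.3 kcal/mol at B3LYP-D3(BJ)/def2-SVP, 16.8 kcal/mol at B3LYP/def2-SVP and 14.9 kcal/mol at ωB97M-V/def2-TZVP.

Now the other end of the path, again level by level, and starting from the level of the optimisation. There the calculation has a -32.7 kcal/mol reaction energy between the separate, relaxed molecules of the two sides, in electronic energy at B3LYP-D3(BJ)/def2-SVP in the gas phase. Next in line comes a -26.2 kcal/mol reaction energy between the separate, relaxed molecules of the two sides, in electronic energy at B3LYP/def2-SVP//B3LYP-D3(BJ)/def2-SVP in the gas phase. The final entry for these notes is a -34.3 kcal/mol reaction energy between the separate, relaxed molecules of the two sides, in electronic energy at ωB97M-V/def2-TZVP//B3LYP-D3(BJ)/def2-SVP in the gas phase.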